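Let us start with what the forecaster had in front of it: the two structures, the bonds that change, the level, the medium and what was being asked. It had no calculated length, bond order or energy, and for the moment we put ourselves in the same position.

We write the reaction on the board: `O=C1CC[N+:2](=[CH2:1])[N-:7]1.NC(=O)[CH:4]=[CH2:3]>>NC(=O)[C@H:4]1[CH2:1][N:2]2CCC(=O)[N:7]2[CH2:3]1`. As drawn, from left to right, this step is a 1,3-dipolar cycloaddition of an azomethine imine to an alkene. Partner A is `[CH2:1]=[N+:2]1CCC(=O)[N-:7]1`, which bears C1, N2 and N7, and partner B is `[CH2:3]=[CH:4]C(N)=O`, which bears C3 and C4.

Now we read the drawing. Partner A carries a five-membered ring with a carbonyl group in it. Within that ring N2 is bonded directly to N7. N2 bears the positive charge and a double bond to the methylene carbon C1, while N7 bears the negative charge and is joined to the carbonyl carbon. In partner B the terminal carbon C3 is double-bonded to C4, and C4 bears the carbamoyl group. Two bonds form, C1-C4 and N7-C3. C1-N2 drops to a single bond, and C4-C3 drops to a single bond. The product has two five-membered rings that share the bond between the two nitrogens. The transition state on our board is the exo one, with the carbonyl of the carbamoyl group s-trans to the C4-C3 double bond.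

The forecaster reasoned that N7 would be the most electron-rich end of the dipole. It reasoned that C3 would be the most electrophilic carbon of the alkene. From that pairing it expected N7-C3 to be clearly the shorter contact at the saddle point, and it expected C1-C4 to be still quite extended. The forecaster argued that a carbon-carbon contact between a less polarized pair should stay the longer one. For overall bond formation the forecaster pictured a central transition state. The forecaster judged that the amide would activate the alkene decently but not strongly, and it guessed a barrier height from that.

Now we turn to the calculation, and we begin with the course of the path: along the path the bonds change in one stage.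

At the carbon end of the dipole, the optimised structure has a C1-C4 distance of 2.20 Å at the transition state. The forecast of 2.40 Å for C1-C4 is 0.20 Å longer than the calculated value. At the nitrogen end, the calculation has an N7-C3 distance of 2.15 Å. The forecast of 2.05 Å for N7-C3 is 0.10 Å shorter than the calculated value and counts as a hit. In the product we find a C1-C4 distance of 1.55 Å at the product end of the path and an N7-C3 distance of 1.44 Å.

How far have the bonds come at the saddle point? The bond orders are of Wiberg's kind, in the IAO basis and the charges are IAO charges, at B3LYP-D3(BJ)/def2-SVP. The two forming bonds carry a bond order of 0.38 for C1-C4 at the transition state and a bond order of 0.36 for N7-C3. The two bonds drawn double in the partners stand at a bond order of 1.38 for C1-N2 and a bond order of 1.47 for C4-C3. C1-C4 stands at 38% of its change in bond order, and N7-C3 stands at 36% of its change in bond order. At the transition state, C1-C4 and N7-C3 are about equally far along. The two forming bonds have made 37% of their change in bond order on average at the transition state. The blind forecast that the transition state would be central does not hold: the saddle point is early.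

What do the frontier orbitals of the two partners look like? Partner A offers the HOMO of partner A at -6.2 eV at B3LYP-D3(BJ)/def2-SVP and the LUMO of partner A at -1.7 eV at B3LYP-D3(BJ)/def2-SVP. Partner B offers the HOMO of partner B at -6.9 eV at B3LYP-D3(BJ)/def2-SVP and the LUMO of partner B at -1.2 eV at B3LYP-D3(BJ)/def2-SVP. Pairing each HOMO with the LUMO of the other molecule, the gap from the HOMO of partner A to the LUMO of partner B at B3LYP-D3(BJ)/def2-SVP, 5.1 eV, and the gap from the HOMO of partner B to the LUMO of partner A at B3LYP-D3(BJ)/def2-SVP, 5.2 eV, are about the same. Charge moves between the two as well: partner A has given up 0.04 e of charge at the transition state, and partner B has taken up 0.04 e of charge at the transition state.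

Now we can ask what the saddle point costs. Unless something else is named, barriers are counted from the complex of the two partners and given in electronic energy, in the gas phase, at ωB97M-V/def2-TZVP//B3LYP-D3(BJ)/def2-SVP. The price of reshaping the two molecules comes first: the electronic distortion energy of partner A at B3LYP-D3(BJ)/def2-SVP in the gas phase, 13.6 kcal/mol, is larger than that of partner B, 9.7 kcal/mol. In return, the calculation has an electronic interaction energy of -20.7 kcal/mol between the two distorted partners at the transition state at B3LYP-D3(BJ)/def2-SVP in the gas phase. The step as a whole carries a reaction energy of -32.3 kcal/mol at ωB97M-V/def2-TZVP//B3LYP-D3(BJ)/def2-SVP in the gas phase, in electronic energy, between the minima at the two ends of the path.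

Two barrier figures remain. The smaller basis gives a 2.5 kcal/mol barrier at B3LYP-D3(BJ)/def2-SVP in the gas phase, in electronic energy, above the separated molecules. The height we set out to find comes last, and the calculation reaches a 15.7 kcal/mol barrier at ωB97M-V/def2-TZVP//B3LYP-D3(BJ)/def2-SVP in the gas phase, in electronic energy, above the complex of the two partners. The blind forecast of 12.0 kcal/mol for the barrier in electronic energy above the complex of the two partners at ωB97M-V/def2-TZVP//B3LYP-D3(BJ)/def2-SVP in the gas phase lies 3.7 kcal/mol under the calculated value.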